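`C[SiH:9](C)[O:2]/[CH:6]=[CH:7]\[CH:1]=[N:4]\c1ccccc1Cl`

A dimethylsilyl group sits on O2 and an ortho-chlorophenyl group on N4 in the step drawn as `C[SiH:9](C)[O:2]/[CH:6]=[CH:7]\[CH:1]=[N:4]\c1ccccc1Cl>>C[SiH:9](C)[N:4](c1ccccc1Cl)/[CH:1]=[CH:7]\[CH:6]=[O:2]`. The step drawn here, read from left to right, is a 1,5-shift of a silyl group from oxygen to nitrogen. The reactant `C[SiH:9](C)[O:2]/[CH:6]=[CH:7]\[CH:1]=[N:4]\c1ccccc1Cl` is an open chain with the two reacting heteroatoms at its ends: O2 at one end is the oxygen of a silyl enol ether, with C6 doubly bonded to C7, and N4 at the other end is the nitrogen of an imine, doubly bonded to C1. A single bond, C1-C7, joins the two halves of the chain. Si9 carries two methyl groups and one hydrogen. On the aryl ring, the chlorine stands on the carbon next to the ring carbon bonded to N4. The product `C[SiH:9](C)[N:4](/[CH:1]=[CH:7]\[CH:6]=[O:2])c1ccccc1Cl` is an enamine with silicon on its nitrogen and an aldehyde at the other end of the chain. N4-Si9 is the new bond, and N4 then has three single bonds, to Si9, C1 and the ring. O2-Si9 is lost, and O2 is then bonded to C6 alone. Along the chain, C6-O2 rises to a double bond, C7-C6 drops to a single bond, C1-C7 rises to a double bond and N4-C1 drops to a single bond. Neither side carries a formal charge. The two reaction energies told here are taken between the reactant and the product, each at its lowest located minimum, as the product side's energy less the reactant side's; the level is B3LYP-D3(BJ)/def2-SVP in the gas phase, for geometries and harmonic frequencies too; the class is one in which one molecule becomes another. This step's reaction energy: 1.2 kcal/mol in electronic energy, 1.6 kcal/mol with zero-point energy; the correction is +0.4 kcal/mol. With the count of molecules unchanged no vibration is won from free motion or lost to it; each vibration holds zero-point energy even at absolute zero, and the correction comes from how stiff the vibrations are on either side. Whatever the class, over 14,077 computed steps in which one molecule becomes another, the largest with 26 non-hydrogen atoms, the correction has a median of 0.0 kcal/mol, and four in five lie between -0.9 kcal/mol and +1.8 kcal/mol; without a class to go by, the estimate is the electronic reaction energy itself, give or take 1.8 kcal/mol. In this one class 66 steps are counted: median correction +0.7 kcal/mol, four fifths of them between +0.3 kcal/mol and +1.0 kcal/mol; this step's own correction lies inside that range. For a further step of the class: add 0.7 kcal/mol to its electronic reaction energy to obtain the one with zero-point energy; margin 0.4 kcal/mol, as far as that range reaches from the median; it is the correction's spread that the margin measures: how accurate the reaction energy is at this level is another matter. Here the rule by the count of molecules leaves 1.2 kcal/mol as it stands, and the calculation gives 1.6 kcal/mol: a gap of 0.4 kcal/mol, inside that rule's margin of 1.8 kcal/mol. By the class's median, 1.2 kcal/mol plus 0.7 kcal/mol, the estimate for this step is 1.9 kcal/mol: a gap of 0.3 kcal/mol to the computed 1.6 kcal/mol, inside the class's margin of 0.4 kcal/mol; on this step the class's rule is the closer of the two.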